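Looking at `CC(C)(C)[CH:8]=[C:9]=O.FC(F)(F)C=[C:6]=[O:2]>>CC(C)(C)[C@H:8]1[C:9](=O)[O:2]/[C:6]1=C/C(F)(F)F`, the forecaster thought that the polarity of the two ketenes would set the order of events. The step drawn here, read from left to right, is a [2+2] cycloaddition of two ketenes to a 4-alkylidene beta-lactone (the diketene type). Partner A is `CC(C)(C)[CH:8]=[C:9]=O`, which bears C8 and C9, and partner B is `[O:2]=[C:6]=CC(F)(F)F`, which bears O2 and C6.

Read off the drawing, C8 carries the tert-butyl group, and C9 is the central carbon of the same ketene, which keeps its oxygen as a carbonyl group in the drawn product. C6 is the central carbon of the other ketene, joined to O2 on one side and on the other to the carbon bearing the trifluoromethyl group. Two bonds form, C8-C6 and C9-O2, and these close a four-membered ring of C8, C9, O2 and C6. C8-C9 drops to a single bond, and C6-O2 drops to a single bond. The carbon next to C6 stays double-bonded to it, now outside the ring.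

The forecaster reasoned that C8 should be nucleophilic, pushed by its alkyl group. It thought that C6 should be strongly electrophilic because the trifluoromethyl group would pull density out of the cumulated system. The forecaster concluded that C8-C6 would form first, and that C9-O2 would trail it and stay long at the saddle point. It argued that the step should release a good deal of energy because two cumulated units would be traded for a ring with an ester linkage and an ordinary alkene. The forecaster inferred that the transition state would therefore come early, with neither new bond close to its final length. It expected the tert-butyl group on C8 to get in the way of the incoming C6. It assumed that the cost of orienting the two ketenes would be largely paid in the complex. From these points the forecaster guessed one figure for the barrier and one distance for each of the two forming bonds.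

Now for the calculation. Unless something else is named, an energy here is a free energy (harmonic, 1 atm) at ωB97M-V/def2-TZVP on geometries from B3LYP-D3(BJ)/def2-SVP in the gas phase, and a barrier is counted from the complex of the two partners. For the climb, it arrives at a 19.7 kcal/mol barrier in free energy (harmonic, 1 atm) above the complex of the two partners at ωB97M-V/def2-TZVP//B3LYP-D3(BJ)/def2-SVP in the gas phase. The blind forecast of 22.0 kcal/mol for the barrier in free energy (harmonic, 1 atm) above the complex of the two partners at ωB97M-V/def2-TZVP//B3LYP-D3(BJ)/def2-SVP in the gas phase came out 2.3 kcal/mol too high. Across the whole step there is a reaction energy of -19.4 kcal/mol in free energy (harmonic, 1 atm) between the minima at the two ends of the path at ωB97M-V/def2-TZVP//B3LYP-D3(BJ)/def2-SVP in the gas phase. For the orbitals of the two ketenes, the gap from the HOMO of partner B to the LUMO of partner A at B3LYP-D3(BJ)/def2-SVP, 6.6 eV, is larger than the gap from the HOMO of partner A to the LUMO of partner B at B3LYP-D3(BJ)/def2-SVP, 4.2 eV.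

The structure at the top of the climb has a single imaginary frequency of 332i cm-1, and C9-O2 makes up 90% of the stretching of the two forming bonds in the imaginary mode. The path runs in two stages through a single transition state, with no minimum between them.

Next come the distances, starting with the carbon-carbon bond. The optimised structure has C8-C6 at 1.60 Å at the transition state. The forecast of 2.15 Å for C8-C6 came out 0.55 Å too long. The path finishes with C8-C6 at 1.52 Å at the product end of the path. The carbon-oxygen bond comes next, and the calculation places C9-O2 at 2.38 Å at the transition state. The forecast of 2.60 Å for C9-O2 came out 0.22 Å too long. This path ends with C9-O2 at 1.40 Å at the product end of the path.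

How far have the bonds come? The bond orders are of Wiberg's kind, in the IAO basis and the charges are IAO charges, at B3LYP-D3(BJ)/def2-SVP. Charge moves between the ketenes: partner A has given up 0.60 e of charge at the transition state. The computed structure carries C8-C6 with a bond order of 0.79 at the transition state and C9-O2 with a bond order of 0.12. Beside them stand C8-C9 with a bond order of 1.16 and C6-O2 with a bond order of 1.45. C8-C6 has made 80% of its change in bond order, and C9-O2 has made 13% of its change in bond order. The two forming bonds have made 46% of their change in bond order on average. The blind forecast that the transition state would be early does not hold: the transition state is central.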